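At the reactant end of the path two separate molecules lie side by side: the vinyl azide `C=C[N:4]=[N+:9]=[N-:7]` and acrylamide, `NC(=O)[CH:1]=[CH2:2]`. In the azide, N4 carries the vinyl group and is joined to the central nitrogen N9, which bears the formal positive charge; N9 is joined in turn to the terminal nitrogen N7, which bears the formal negative charge. In acrylamide, C1 is the alkene carbon that holds the amide group, and C2 is the unsubstituted methylene end. The product `C=C[N:4]1[N:9]=[N:7][CH2:2][C@@H:1]1C(N)=O` contains a ring of five atoms, N4, N9, N7, C2 and C1. Reading the two drawings against each other gives the list of changes. Two bonds form: N4-C1 is a new bond, and N7-C2 is a new bond. The alkene bond C1-C2 drops to a single bond, and N4-N9 drops to a single bond as well. The vinyl group on N4 and the amide group on C1 are drawn the same on both sides of the arrow. C1, which now holds four different neighbours, is a stereocentre in the product. At the saddle point the reacting atoms form a ring of five atoms, and the amide carbonyl group is s-trans to the reacting C1-C2 double bond.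

The drawings leave several things open. How long are the two new bonds at the points along the way? Where on the path does the transition state lie? How high is the barrier, and does the path show any intermediate stop?

Two conventions are needed for the answers. For the bonds, bond orders are Wiberg bond orders in the IAO basis. For the energies, energies are given in electronic energy at B3LYP-D3(BJ)/def2-SVP in the gas phase, unless something else is named, and a barrier is counted from the complex of the two partners.

The place to start looking is the pair of gaps between the azide termini and the alkene carbons, at the opening of the region where the bonding changes. According to the calculation, 1% into the stretch of the path in which the bonds change, the electronic energy at B3LYP-D3(BJ)/def2-SVP in the gas phase stands at 7.2 kcal/mol above the complex of the two partners; N4-C1 is 2.55 Å long (bond order 0.05), N7-C2 is 2.65 Å long (0.06).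

The next thing to locate is the top of the profile. On this path the transition state comes at 45% of the stretch of the path in which the bonds change, and judged by how far the bond changes have come, the transition state is early. The climb itself comes out as a 16.8 kcal/mol barrier in electronic energy above the complex of the two partners at B3LYP-D3(BJ)/def2-SVP in the gas phase. A single-point energy on the same geometries yields a 21.6 kcal/mol barrier in electronic energy above the complex of the two partners at ωB97M-V/def2-TZVP//B3LYP-D3(BJ)/def2-SVP in the gas phase.

What of the question of an intermediate stop? Here the path has a single stage.

How do the two new bonds develop on the way through this stage? For the bond at the substituted carbon, N4-C1 is half changed at 60% of the stretch of the path in which the bonds change. For the bond at the methylene end, N7-C2 is half changed at 53% of that stretch.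

What remains is to inspect the same two gaps once more, now on the product side of the saddle point, with the five reacting atoms still held in their ring. In the computed path, 51% into the stretch of the path in which the bonds change, the electronic energy at B3LYP-D3(BJ)/def2-SVP in the gas phase stands at 16.4 kcal/mol above the complex of the two partners; N4-C1 is 2.10 Å long (bond order 0.38), N7-C2 is 2.03 Å long (0.48).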